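`c1cncc([C:1]2=[CH:4][CH:6]=[CH:3][C@H:8]2[SiH3:7])c1`

How high is the barrier of this step, when one saddle point can be quoted as several different numbers?

Start with the bonds: Si7-C1 has to form and Si7-C8 has to break in `c1cncc([C:1]2=[CH:4][CH:6]=[CH:3][C@H:8]2[SiH3:7])c1>>c1cncc([C@@:1]2([SiH3:7])[CH:8]=[CH:3][CH:6]=[CH:4]2)c1`. The drawn molecule holds a five-membered carbon ring joined to a pyridine ring. The silicon atom moves from C8 to its ring neighbour C1, which bears the pyridine ring. Around the ring, C1-C4 drops to a single bond, C6-C3 drops to a single bond, C8-C3 rises to a double bond and C4-C6 rises to a double bond. As drawn, from left to right, this step is a [1,5]-sigmatropic shift of a silyl group around a cyclopentadiene ring.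

Two things are open. How high does the saddle point lie, and how does that height depend on the kind of energy? And from which point is the height counted? All the numbers that come belong to one saddle point.

For a start we need the setting, unless another is named: electronic energy, ωB97M-V/def2-TZVP//B3LYP-D3(BJ)/def2-SVP, the gas phase, with a barrier measured from the reactant at its lowest located minimum. In bare electronic energy the calculation gives a 14.6 kcal/mol barrier above the reactant at its lowest located minimum, in electronic energy at ωB97M-V/def2-TZVP//B3LYP-D3(BJ)/def2-SVP in the gas phase. Zero-point energy is the next term, and with it the step faces a 14.3 kcal/mol barrier above the reactant at its lowest located minimum, in electronic energy with zero-point energy at ωB97M-V/def2-TZVP//B3LYP-D3(BJ)/def2-SVP in the gas phase. Enthalpy comes next and gives a 13.9 kcal/mol barrier above the reactant at its lowest located minimum, in enthalpy at ωB97M-V/def2-TZVP//B3LYP-D3(BJ)/def2-SVP in the gas phase.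

The free energy of activation is the difference in free energy between the saddle point and the reactant, the quantity that enters the rate of a step. Here the computed climb is a 14.9 kcal/mol barrier above the reactant at its lowest located minimum, in free energy (harmonic, 1 atm) at ωB97M-V/def2-TZVP//B3LYP-D3(BJ)/def2-SVP in the gas phase. The treatment of the low modes is the next choice, and it yields a 14.8 kcal/mol barrier above the reactant at its lowest located minimum, in free energy (low modes after Grimme, 1 atm) at ωB97M-V/def2-TZVP//B3LYP-D3(BJ)/def2-SVP in the gas phase. The standard state is the remaining switch. On the harmonic side it brings a 14.9 kcal/mol barrier above the reactant at its lowest located minimum, in free energy (harmonic, 1 M) at ωB97M-V/def2-TZVP//B3LYP-D3(BJ)/def2-SVP in the gas phase. On the Grimme side it brings a 14.8 kcal/mol barrier above the reactant at its lowest located minimum, in free energy (low modes after Grimme, 1 M) at ωB97M-V/def2-TZVP//B3LYP-D3(BJ)/def2-SVP in the gas phase.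

Now the starting point of the count. One molecule reacts here, so the zero is a minimum of that molecule. A second zero is in use as well, and from it the climb comes out as a 14.6 kcal/mol barrier above the minimum at the reactant end of the path, in electronic energy at ωB97M-V/def2-TZVP//B3LYP-D3(BJ)/def2-SVP in the gas phase.

Where does the step lead? The calculated path has a reaction energy of 7.6 kcal/mol between the minima at the two ends of the path, in electronic energy at B3LYP-D3(BJ)/def2-SVP in the gas phase. The computed step shows a reaction energy of 5.5 kcal/mol between the minima at the two ends of the path, in electronic energy at ωB97M-V/def2-TZVP//B3LYP-D3(BJ)/def2-SVP in the gas phase.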